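Here is the problem as it is set. We are given `[CH3:2][CH:9]=[CH2:6].N[O:4][N:5]=O>>N[O:4][CH2:2][CH2:9][CH2:6][N:5]=O`, propene `C=CC` meeting the reagent `NON=O` to give one open-chain molecule, `NOCCCN=O`. For the convention, barriers are counted from the separate reactants, each as the data set optimised it on its own; unless something else is named they are given in electronic energy, in the gas phase, at B3LYP-D3/TZVP. The energies are the RGD1 data set's own, at B3LYP-D3/TZVP; the set assigned the saddle point to this reaction with a trained classifier and reports no path followed from it at a DFT level; bond orders and charges are ours, at B3LYP-D3(BJ)/def2-SVP on the data set's geometries. We are asked how high the barrier is and where the transition state sits between the two sides.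

Let us read the structures. In propene, C2 is the methyl carbon and carries H2, C9 is the middle carbon, and C6 is the terminal methylene carbon. In the reagent, O4 bears an amino group and is bonded to N5, the nitrogen of the nitroso group. In the product, O4 sits on C2, N5 sits on C6, and the former H2 sits on C9. So C2-O4, C6-N5 and C9-H2 are new bonds, while C2-H2 and O4-N5 are lost. C6-C9 drops to a single bond. The reacting atoms C2, H2, C9, C6, N5 and O4 close a ring of six at the saddle point.

What would one expect from the drawing alone? The forecaster reasoned that the bond between the two heteroatoms is weak and should stretch at little cost. It thought the nitroso nitrogen would attach readily to the terminal carbon of the alkene. The forecaster argued that the shift of a hydrogen between neighbouring carbons in a neutral closed-shell frame should be costly, and that forcing every change into one cyclic arrangement should be demanding. It expected a product side below the reactants to take something off the barrier, but it judged that the geometric demands would decide. The forecaster pictured the nitrogen as partly bonded to the terminal carbon, and it pictured the heteroatom bond as stretched but not gone.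

Now we ask how high the climb is. The calculation gives a 67.1 kcal/mol barrier in electronic energy at B3LYP-D3/TZVP in the gas phase (above the separate reactants, each as the data set optimised it on its own). On that height: the blind forecast of 62.0 kcal/mol for the barrier in electronic energy at B3LYP-D3/TZVP in the gas phase (above the separate reactants, each as the data set optimised it on its own) came out 5.1 kcal/mol too low. For the balance of the two sides the calculation gives a reaction energy in electronic energy at B3LYP-D3/TZVP in the gas phase (between the molecules of the two sides, each as the data set optimised it on its own) that comes to -12.8 kcal/mol. For the way back it gives a reverse barrier in electronic energy at B3LYP-D3/TZVP in the gas phase (above the product as the data set optimised it on its own) that comes to 79.9 kcal/mol.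

Next, what does the ring look like at the saddle point? The calculation shows C9-H2 at 1.31 Å and C2-O4 at 2.13 Å and C6-N5 at 2.11 Å and C2-H2 at 1.43 Å and O4-N5 at 1.97 Å at the transition state. On the new bond to nitrogen: the forecast of 2.05 Å for C6-N5 came out 0.06 Å too short, which counts as a hit. On the bond that opens in the reagent: the forecast of 1.95 Å for O4-N5 came out 0.02 Å too short, which counts as a hit.

Lengths of different kinds of bond are awkward to set side by side, so we turn to bond orders. A word on terms: by bond order is meant the Wiberg bond order in the IAO basis, by charge the IAO charge, at B3LYP-D3(BJ)/def2-SVP on the data set's geometries. For the breaking pair, O4-N5 has made 70% of its change in bond order at the transition state, and C2-H2 has made 60% of its change in bond order. For the forming bonds, C9-H2 has made 50% of its change in bond order, C6-N5 has made 47% of its change in bond order, and C2-O4 has made 28% of its change in bond order. The bond to oxygen stands apart: C6-N5 is further along than C2-O4 at the transition state, and at the transition state, O4-N5 is further along than C2-O4. The old double bond appears as C6-C9 with a bond order of 1.28 at the transition state. How evenly are the changes shared out? The calculation gives a synchronicity of 0.86 at the transition state. Over the whole ring, the several forming and breaking bonds have made 51% of their change in bond order on average at the transition state.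

The answer: a barrier of 67.1 kcal/mol in electronic energy at B3LYP-D3/TZVP in the gas phase (above the separate reactants, each as the data set optimised it on its own); a central transition state. A second calculation, at the more reliable ωB97M-V/def2-TZVP//B3LYP-D3(BJ)/def2-SVP and with each molecule at its lowest located minimum, gives this step a forward barrier of 82.7 kcal/mol.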